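`N/[CH:5]=[CH:3]\[C:2](O)=[CH:1]\N`

An amino group sits on C5, a second amino group on C1 and a hydroxyl group on C2, while C3 carries a hydrogen and no other group. The step as drawn is `N/[CH:5]=[CH:3]\[C:2](O)=[CH:1]\N>>N[CH:5]1[CH:3]=[C:2](O)[CH:1]1N`. In this step a carbon-carbon bond forms, a carbon-carbon single bond becomes a double bond and two carbon-carbon double bonds become single bonds; the steps of its class, steps that start from one molecule, taken from a public data set and computed anew, all share this pattern of bonds between the same elements. For the class it counts which bonds change and which of them share an atom, nothing else in the molecule; no member has more than 10 non-hydrogen atoms.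

What is the reactant? It is an open-chain diene with no ring anywhere in it. C3-C5 and C2-C1 are its two double bonds, and C2-C3 is the single bond that joins them. C5 and C1 are the two ends of this four-carbon chain, and each end bears one hydrogen beside its amino group.

Which bonds change, and between which atoms? The two ends of the chain are joined: C1-C5 forms. C3-C5 drops to a single bond, C2-C1 drops to a single bond, and C2-C3 rises to a double bond.

What is new in the product? It is a cyclobutene, a ring of four carbons closed by the new C1-C5 bond. C1 and C5 are now neighbouring saturated ring carbons, each with an amino group and a hydrogen. The one double bond of the ring is C2-C3, with the hydroxyl group on C2 as an enol.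

Electronic energies in the gas phase, barriers from the minimum at the reactant end of the path; both levels on geometries from B3LYP-D3(BJ)/def2-SVP.

+0.6 kcal/mol: by so much this step's barrier moves from B3LYP-D3(BJ)/def2-SVP, 43.3 kcal/mol, to ωB97M-V/def2-TZVP, 43.9 kcal/mol. In its class, 388 steps computed alike, the same change comes to +1.2 kcal/mol in the median and to between -0.1 kcal/mol and +2.5 kcal/mol in eight of ten: this step lies inside that span. A median move of +1.2 kcal/mol is less than the scatter around it: the allowance counts for more than the median; take the barrier at B3LYP-D3(BJ)/def2-SVP of a next step computed alike and add the median of its class; the barrier at ωB97M-V/def2-TZVP should lie within 1.3 kcal/mol of that: it held in eight of ten or more of these steps. With nothing added this step's barriers at B3LYP-D3(BJ)/def2-SVP and at ωB97M-V/def2-TZVP lie 0.6 kcal/mol apart; once the median is added the distance is 0.6 kcal/mol (the sum: 44.5 kcal/mol): within the allowance. This step is one of the 388 steps counted.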